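How high is the barrier of this step, and what does its transition state look like: `C1=CC([C@@]([C@@H](O)[C@@H]1[OH:9])(COC(c1ccccc1)=O)O)=O.[n+:4]1([C:6](=O)C)cn(C)cc1.[O-:3]C(=O)C>>c1(C(OC[C@]2(C(C=C[C@@H]([O:9][C:6](C)=O)[C@@H]2O)=O)O)=O)ccccc1.[OH:3]C(C)=O.[n:4]1cn(cc1)C`?

Let us begin with what is drawn. The substrate `C1C(=O)[C@](O)(COC(c2ccccc2)=O)[C@@H](O)[C@@H](C=1)[OH:9]` is a six-membered ring that carries a ketone, a carbon-carbon double bond, three hydroxyl groups and a side chain with a benzoate ester. O9 is the oxygen of the hydroxyl group on the ring carbon beside the double bond, and H9 is its hydrogen. The acetyl methylimidazolium `c1[n+:4]([C:6](=O)C)cn(C)c1` has its acetyl carbon C6 bonded to N4 of a positively charged ring. The acetate `[O-:3]C(=O)C` has its negative charge on O3. On the product side O9 is bonded to C6, the former H9 is bonded to O3, and N4 has lost C6, so the ring is neutral. The change drawn is an acyl transfer from an acyl imidazolium ion to an alcohol, with a carboxylate taking the proton.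

Here is how a forecast from the drawing went. The forecaster had the drawings, the bonds that change, the method and the questions, but no number. The forecaster reasoned that the step should neutralise the two charges and should replace a weak bond to a cationic ring with an ester bond. The forecaster concluded that the step should be strongly downhill, and it reasoned that this should favour a low barrier. But the forecaster pictured the bound ion pair as a deep minimum on the reactant side. The reaction would have to pay for reorganising that pair, for bringing O9 to the carbonyl and for pyramidalising C6. From these two considerations the forecaster inferred a value for the barrier. The forecaster judged neutral methylimidazole an excellent leaving group, and it reasoned that C6-N4 should stretch easily. The forecaster reasoned that an exothermic step should leave O9-C6 long at the transition state.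

Now for the calculation. The neural network potential OrbMol v2 yielded both energies and geometries. The potential approximates ωB97M-V with def2-TZVPD. A small network taught on like steps at the potential's target DFT level adjusted the electronic energies and left the geometries unchanged. Counting starts at the reactant-side minimum, with gas-phase electronic energy; at the reactant end the molecules form a single complex.

For the whole step, the calculation yields an energy of reaction of -15.2 kcal/mol from one end of the path to the other, the products lying together as one complex. The height you asked about is a barrier that comes to 9.4 kcal/mol. The blind guess of 12.0 kcal/mol for the barrier came out 2.6 kcal/mol too high. The barrier is counted from one arrangement and conformer of the partners, and a lower one may exist.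

What about the proton? For O9-H9 the optimised structures have O9-H9 at 1.00 Å at the path's start and an O9-H9 distance of 1.45 Å in the transition structure. For H9-O3 they have H9-O3 measuring 1.05 Å at the transition state and an H9-O3 distance of 1.00 Å at the product end of the path. GFN2-xTB gave the bond orders, of Wiberg's kind. The two bonds of the proton carry a bond order of 0.17 for O9-H9 at the saddle and a bond order of 0.66 for H9-O3.

Turn now to the attacking oxygen, whose bond to the carbonyl carbon carries a bond order of 0.35 for O9-C6. Its distances are an O9-C6 distance of 1.34 Å at the end of the path and an O9-C6 distance of 1.94 Å at the saddle point. The guess of 1.85 Å for O9-C6 came out 0.09 Å too short.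

The leaving nitrogen remains. Its bond to the carbonyl carbon carries a bond order of 0.82 for C6-N4. Its distances are a C6-N4 distance of 1.46 Å at the start of the path and a C6-N4 distance of 1.51 Å in the transition state. The forecast of 1.70 Å for C6-N4 lay 0.19 Å too long. Zero-point energy is missing from the electronic energies, while a hydrogen moves in this step. The drawing leaves out a hydrogen bond from a hydroxyl hydrogen that stays on its atom to an oxygen (two bonds from O3), present at all three points. A hydrogen bond that is not drawn joins the former H9 to a carbonyl oxygen (one bond from C6) at the end. At the end of this path the imidazole has left the carbon; a shallow tetrahedral adduct on the way is not ruled out at the reference level.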